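The forecaster saw the structures, the bonds that change, the level and the medium, and it saw no number of the calculation. The reaction as drawn is `COC(=O)[C:8](C)=[N+:3]=[N-:6].CCOC[C:7]#[CH:1]>>CCOC[C:7]1=[CH:1][N:6]=[N:3][C@:8]1(C)C(=O)OC`. The step drawn here, read from left to right, is a 1,3-dipolar cycloaddition of a diazo compound to an alkyne. Partner A is `COC(=O)[C:8](C)=[N+:3]=[N-:6]`, which bears N3, N6 and C8, and partner B is `[CH:1]#[C:7]COCC`, which bears C1 and C7.

In partner A, C8 carries a methyl group and the ester group and is bonded to N3, which is bonded to the terminal N6. In partner B, C1 is the terminal alkyne carbon and C7 carries the ethoxymethyl group. C8-C7 forms and N6-C1 forms, so a ring closes through C8, N3, N6, C1 and C7. No bond breaks as drawn. The product is drawn with a five-membered ring, with a double bond between C7 and C1 and another between N6 and N3. C8 keeps the methyl group and the ester group.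

The forecaster reasoned that the ester group on C8 would draw electron density out of the dipole. It reasoned that C8 would then be a poorer nucleophile and that N6 would be the more electrophilic end. On the alkyne the forecaster judged that C7 would better carry developing positive character, so the terminal C1 should be the more nucleophilic end. The forecaster concluded that N6 reaching toward C1 would be the dominant interaction. The N6-C1 contact should therefore be the shorter one at the transition state, and C8-C7 should still be long. The forecaster judged that a neutral alkyne and a deactivated dipole would give the barrier above the complex its height. It pictured both forming bonds still far from their final lengths, and it pictured the alkyne only beginning to bend. The forecaster concluded that the transition state should be central.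

Of the path as a whole, the path runs in one stage. The optimised saddle point has C8-C7 at 2.30 Å at the transition state. The forecast of 2.45 Å for C8-C7 came out 0.15 Å too long, which counts as a hit. The nitrogen-carbon contact appears in the same structure as N6-C1 at 2.17 Å. The forecast of 2.20 Å for N6-C1 came out 0.03 Å too long, which counts as a hit. In the ring of the product the two new bonds stand as C8-C7 at 1.51 Å at the product end of the path and N6-C1 at 1.42 Å.

Bond orders are Wiberg bond orders in the IAO basis and charges are IAO charges, at B3LYP-D3(BJ)/def2-SVP. The saddle point carries a bond order of 0.27 for C8-C7 at the transition state and a bond order of 0.32 for N6-C1. The bonds that the partners bring along appear there with a bond order of 1.23 for C8-N3, a bond order of 2.51 for C7-C1 and a bond order of 2.28 for N3-N6. How far have the two new bonds come? C8-C7 stands at 28% of its change in bond order, and N6-C1 stands at 29% of its change in bond order. At the transition state, N6-C1 and C8-C7 are about equally far along, with a synchronicity of 0.99 at the transition state. On average the two forming bonds stand at 28% of their change in bond order at the transition state. The blind forecast that the transition state would be central does not hold: the transition state is early.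

Next come the frontier orbitals of the two partners: the gap from the HOMO of partner A to the LUMO of partner B at B3LYP-D3(BJ)/def2-SVP, 7.0 eV, is larger than the gap from the HOMO of partner B to the LUMO of partner A at B3LYP-D3(BJ)/def2-SVP, 5.4 eV. On the side of charge, partner A has given up 0.06 e of charge at the transition state, and partner B has taken up 0.06 e of charge at the transition state.

The energies come next. Energies are given in electronic energy at ωB97M-V/def2-TZVP//B3LYP-D3(BJ)/def2-SVP in the gas phase and a barrier is counted from the complex of the two partners, unless something else is named. Each partner pays for its new shape, and the electronic distortion energy of partner B at B3LYP-D3(BJ)/def2-SVP in the gas phase, 11.8 kcal/mol, is smaller than that of partner A, 20.5 kcal/mol. The two distorted partners then meet with an electronic interaction energy of -19.6 kcal/mol between the two distorted partners at the transition state at B3LYP-D3(BJ)/def2-SVP in the gas phase. The 20.5 kcal/mol of electronic energy to distort partner A, the 11.8 kcal/mol of electronic energy to distort partner B and the electronic interaction energy of -19.6 kcal/mol between them add up to the barrier of 12.7 kcal/mol in electronic energy above the separated molecules at B3LYP-D3(BJ)/def2-SVP in the gas phase. The step as a whole comes with a -44.0 kcal/mol reaction energy between the minima at the two ends of the path, in electronic energy at ωB97M-V/def2-TZVP//B3LYP-D3(BJ)/def2-SVP in the gas phase. The climb to the saddle point comes out as a barrier of 23.0 kcal/mol above the complex of the two partners, in electronic energy at ωB97M-V/def2-TZVP//B3LYP-D3(BJ)/def2-SVP in the gas phase. The blind forecast of 20.0 kcal/mol for the barrier in electronic energy above the complex of the two partners at ωB97M-V/def2-TZVP//B3LYP-D3(BJ)/def2-SVP in the gas phase came out 3.0 kcal/mol too low.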